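Start with what the forecaster could see, and what it could not. It had the two drawn structures, `C[c:9]1[o:3][c:5](N)[n:6][cH:4]1` and `C[CH:9]=[C:4]=[N:6][C:5](N)=[O:3]`, the bonds that change, and the method to be used. It had no number from the calculation.

What do the drawings tell you? The reactant is a ring of five atoms holding O3 and N6, with a methyl group on C9 and an amino group on C5. In the product the ring is open. C9-O3 breaks, C4-H4 breaks, and C9-H4 forms. H4 moves from one ring carbon to its neighbour, and O3 ends as a carbonyl oxygen on C5.

How did the forecast run from there? The forecaster reasoned that opening the ring would cost the stabilisation of the cyclic system. It thought that the amino group and the methyl group would help, but it expected that this help could not make up for the cost. The forecaster pictured the hydrogen travelling between two adjacent carbons through a tight three-centre arrangement, and it concluded that the barrier should be very high. The forecaster assumed that the open product would lie well above the ring in energy. A transition state close to the product in character was therefore expected. The carbon-oxygen bond should then be largely gone, and the hydrogen was expected to be past the midpoint of its transfer.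

Now to the geometry at the saddle point. The calculation gives lengths of 1.55 Å for C9-H4 and 1.20 Å for C4-H4 and 3.03 Å for C9-O3 at the transition state. You can set these against the ends of the path, where the calculation gives C9-O3 measuring 1.39 Å at the reactant end of the path and C4-H4 measuring 1.09 Å. The new bond to hydrogen ends with C9-H4 measuring 1.10 Å at the product end of the path.

How far has each bond come? A word on definitions: charges are IAO charges and bond orders are Wiberg bond orders in the IAO basis, at B3LYP-D3(BJ)/def2-SVP. For the ring bond, C9-O3 has covered 96% of the way to its product bond order at the transition state. For the two bonds to hydrogen, C4-H4 has covered 36% of the way to its product bond order, and C9-H4 has covered 29% of the way to its product bond order. Over all of them, the three forming and breaking bonds have made 53% of their change in bond order on average. As for the course of events, along the path the bonds change in one stage, and along the path C9-O3 changes before C9-H4.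

What about the energy? Here you need the convention: energies are given in electronic energy at ωB97M-V/def2-TZVP//B3LYP-D3(BJ)/def2-SVP in the gas phase, unless something else is named, and a barrier is counted from the minimum at the reactant end of the path. The calculation gives a 72.3 kcal/mol barrier in electronic energy above the minimum at the reactant end of the path at ωB97M-V/def2-TZVP//B3LYP-D3(BJ)/def2-SVP in the gas phase. For the change from ring to open chain it gives a reaction energy of 16.6 kcal/mol in electronic energy between the minima at the two ends of the path at ωB97M-V/def2-TZVP//B3LYP-D3(BJ)/def2-SVP in the gas phase.

Now go through the items one by one. On the height of the climb: the blind forecast of 68.0 kcal/mol for the barrier in electronic energy above the minimum at the reactant end of the path at ωB97M-V/def2-TZVP//B3LYP-D3(BJ)/def2-SVP in the gas phase came out 4.3 kcal/mol too low. On the new bond to hydrogen: the blind forecast of 1.32 Å for C9-H4 at the transition state came out 0.23 Å too short. On the ring bond: the forecast of 2.10 Å for C9-O3 came out 0.93 Å too short. On the position of the saddle point: the blind forecast that the transition state would be late does not hold: the transition state is central.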